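How much does the barrier of this one step depend on the level of theory?

Start with the ring of atoms in which the bonds change, and look at the step as drawn: `Br[C:2]([CH:7]=[CH2:1])=[CH2:6].C[C:9]#[C:3]C#N>>C[C:9]1=[C:3](C#N)[CH2:1][CH:7]=[C:2](Br)[CH2:6]1`. At the saddle point the reacting atoms form a ring of six atoms: C1, C7, C2, C6, C9 and C3.

Walk round it with me. C2 carries the bromine, C3 carries the cyano group and C9 carries the methyl group. Two bonds form, C1-C3 and C6-C9, and they tie the two molecules into one. C1-C7 drops to a single bond, C2-C6 drops to a single bond, and C7-C2 rises to a double bond. C3-C9 is drawn triple on the left and double on the right. The step drawn here, read from left to right, is a Diels-Alder reaction with an alkyne as the dienophile.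

The saddle point and the minima on both sides were optimised at B3LYP-D3(BJ)/def2-SVP. Every other level here is a single point on those geometries. That leaves two open questions. How far does the barrier shift at each other level, and what are the barriers themselves? Here the level is B3LYP-D3(BJ)/def2-SVP in the gas phase, energies are told in electronic energy and a barrier is measured from the separated molecules, save where something else is named.

Take the shifts in order, beginning with a change of basis set alone. Here going from B3LYP-D3(BJ)/def2-SVP to B3LYP-D3(BJ)/6-31G(d)//B3LYP-D3(BJ)/def2-SVP, in electronic energy in the gas phase, lowers the barrier, counted from the separated molecules, by 1.3 kcal/mol. The next level removes the dispersion term and keeps the original basis set. For this change, going from B3LYP-D3(BJ)/def2-SVP to B3LYP/def2-SVP//B3LYP-D3(BJ)/def2-SVP, in electronic energy in the gas phase, raises the barrier, counted from the separated molecules, by 8.3 kcal/mol. The third level removes the term and changes the basis set as well. In that case going from B3LYP-D3(BJ)/def2-SVP to B3LYP/6-31G(d)//B3LYP-D3(BJ)/def2-SVP, in electronic energy in the gas phase, raises the barrier, counted from the separated molecules, by 7.0 kcal/mol. Two levels remain, which share a basis set and differ in functional. With the one, going from B3LYP-D3(BJ)/def2-SVP to M06-2X/def2-TZVP//B3LYP-D3(BJ)/def2-SVP, in electronic energy in the gas phase, raises the barrier, counted from the separated molecules, by 5.5 kcal/mol. With the other, going from B3LYP-D3(BJ)/def2-SVP to ωB97X-D/def2-TZVP//B3LYP-D3(BJ)/def2-SVP, in electronic energy in the gas phase, raises the barrier, counted from the separated molecules, by 6.1 kcal/mol.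

Now for the barriers, in the same order of levels. The calculation starts from a barrier of 17.2 kcal/mol at B3LYP-D3(BJ)/def2-SVP in the gas phase, in electronic energy, above the separated molecules. Next comes a barrier of 15.9 kcal/mol at B3LYP-D3(BJ)/6-31G(d)//B3LYP-D3(BJ)/def2-SVP in the gas phase, in electronic energy, above the separated molecules. Then stands a barrier of 25.5 kcal/mol at B3LYP/def2-SVP//B3LYP-D3(BJ)/def2-SVP in the gas phase, in electronic energy, above the separated molecules. The third of the single points shows a barrier of 24.2 kcal/mol at B3LYP/6-31G(d)//B3LYP-D3(BJ)/def2-SVP in the gas phase, in electronic energy, above the separated molecules. The pair with the shared basis set brings a barrier of 22.7 kcal/mol at M06-2X/def2-TZVP//B3LYP-D3(BJ)/def2-SVP in the gas phase, in electronic energy, above the separated molecules. Its partner brings a barrier of 23.3 kcal/mol at ωB97X-D/def2-TZVP//B3LYP-D3(BJ)/def2-SVP in the gas phase, in electronic energy, above the separated molecules.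

You may also ask what the two ends of the step look like, from one level to the next. Again we begin at home, with a reaction energy of -64.3 kcal/mol at B3LYP-D3(BJ)/def2-SVP in the gas phase, in electronic energy, between the separate, relaxed molecules of the two sides. Next comes a reaction energy of -65.3 kcal/mol at B3LYP-D3(BJ)/6-31G(d)//B3LYP-D3(BJ)/def2-SVP in the gas phase, in electronic energy, between the separate, relaxed molecules of the two sides. Then stands a reaction energy of -56.7 kcal/mol at B3LYP/def2-SVP//B3LYP-D3(BJ)/def2-SVP in the gas phase, in electronic energy, between the separate, relaxed molecules of the two sides. The third single point shows a reaction energy of -57.7 kcal/mol at B3LYP/6-31G(d)//B3LYP-D3(BJ)/def2-SVP in the gas phase, in electronic energy, between the separate, relaxed molecules of the two sides. The shared basis set brings a reaction energy of -62.0 kcal/mol at M06-2X/def2-TZVP//B3LYP-D3(BJ)/def2-SVP in the gas phase, in electronic energy, between the separate, relaxed molecules of the two sides. Its partner brings a reaction energy of -65.3 kcal/mol at ωB97X-D/def2-TZVP//B3LYP-D3(BJ)/def2-SVP in the gas phase, in electronic energy, between the separate, relaxed molecules of the two sides.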